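In `[H]/N=[C:7](\C)[O:8]C`, C7 carries a methyl group and a doubly bonded nitrogen bearing hydrogen, and it is joined through O8 to a second methyl group. In `C[N:9](C)[CH2:5]C`, N9 carries two methyl groups and C5, a methylene carbon whose carbon neighbour is a methyl group. The reaction as drawn delivers `C[O:8][CH2:5]C` and `[H]/N=[C:7](\C)[N:9](C)C`. Four bonds are in question: N9-C7 forms, C5-O8 forms, C7-O8 breaks and C5-N9 breaks. Read from the drawings alone, O8 leaves C7 for C5 and N9 leaves C5 for C7, so each of these two atoms trades one carbon partner for another. The methyl group on C7 and the doubly bonded nitrogen stay where they are.

The calculation locates a saddle point at which N9, C7, O8 and C5 form a ring of four atoms. That saddle point and the minima on both sides were optimised at B3LYP-D3(BJ)/def2-SVP, in gas phase. Two further levels are single points on those geometries: B3LYP/def2-SVP, which shares its basis set with the geometry's own level, and M06-2X/def2-TZVP, which differs from it in both functional and basis set. The discussion here concerns this one saddle point and these three levels.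

How high does the saddle point stand above the separated molecules? How far does that number differ from level to level? And what separates the two sides of the reaction at each of the three? Barriers are counted from the separated molecules; unless something else is named they are given in electronic energy, in the gas phase, at B3LYP-D3(BJ)/def2-SVP.

The shifts come ahead of the barriers themselves, beginning with the single point that keeps the basis set. Going from B3LYP-D3(BJ)/def2-SVP to B3LYP/def2-SVP//B3LYP-D3(BJ)/def2-SVP, in electronic energy in the gas phase, raises the barrier, counted from the separated molecules, by 11.0 kcal/mol. The second single point changes functional and basis set. Going from B3LYP-D3(BJ)/def2-SVP to M06-2X/def2-TZVP//B3LYP-D3(BJ)/def2-SVP, in electronic energy in the gas phase, raises the barrier, counted from the separated molecules, by 11.9 kcal/mol.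

Now the barriers themselves, in the same order. In the calculation, the barrier in electronic energy above the separated molecules in the gas phase, always with the saddle point and the minima on both sides as optimised at B3LYP-D3(BJ)/def2-SVP, comes to 79.9 kcal/mol at B3LYP-D3(BJ)/def2-SVP, 90.9 kcal/mol at B3LYP/def2-SVP and 91.8 kcal/mol at M06-2X/def2-TZVP.

The two sides of the reaction remain to be set against each other. For the geometry's own level, the calculation gives a reaction energy in electronic energy between the separate, relaxed molecules of the two sides at B3LYP-D3(BJ)/def2-SVP in the gas phase that comes to 2.1 kcal/mol. Next comes a reaction energy in electronic energy between the separate, relaxed molecules of the two sides at B3LYP/def2-SVP//B3LYP-D3(BJ)/def2-SVP in the gas phase that comes to 2.2 kcal/mol. The third entry is a reaction energy in electronic energy between the separate, relaxed molecules of the two sides at M06-2X/def2-TZVP//B3LYP-D3(BJ)/def2-SVP in the gas phase that comes to 2.9 kcal/mol.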